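Which bonds between the labelled atoms have to break, and which have to form, in `O=[c:3]1[o:2][c:7](-c2ccc(-c3ncco3)cc2)[n:1][s:9]1>>O=[C:3]=[O:2].c1coc(-c2ccc([C:7]#[N+:1][S-:9])cc2)n1`? As drawn, from left to right, this step is a loss of carbon dioxide from a 1,3,4-oxathiazol-2-one to a nitrile sulfide. Two bonds break, C7-O2 and S9-C3, and no bond forms between atoms that are apart on the reactant side.

The reactant, `O=[c:3]1[o:2][c:7](-c2ccc(-c3ncco3)cc2)[n:1][s:9]1`, is built on a five-membered ring that runs S9, C3, O2, C7, N1 and back to S9. C3 stands between S9 and O2 and carries a carbonyl oxygen outside the ring, an atom with no label. C7 stands between O2 and N1 and carries a benzene ring, whose para position bears an oxazole ring, joined through the carbon between the oxazole's nitrogen and oxygen. N1 and S9 are bonded to each other and carry no substituent.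

The two breaks divide the five-membered ring into a fragment of C3 and O2 and a fragment of C7, N1 and S9. The first fragment, with the carbonyl oxygen, is carbon dioxide, `O=[C:3]=[O:2]`, in which C3 stands between two oxygens and C3-O2 rises to a double bond. The second is `[S-:9][N+:1]#[C:7]c1ccc(-c2ncco2)cc1`, an open chain of C7, N1 and S9. C7 has two neighbours on this side, N1 and a carbon of the benzene ring, and C7-N1, a double bond in the ring as commonly drawn, is a triple bond here. S9 is the end of the chain, singly bonded to N1. Neither the reactant nor carbon dioxide has a formal charge. In the nitrile sulfide, N1 bears a formal positive charge and S9 a formal negative one.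

By reaction energy is meant the difference between the separate, relaxed molecules of the two sides; the geometries come from B3LYP-D3(BJ)/def2-SVP and stay the same at both levels; all energies are electronic energies in the gas phase. For this step the calculation gives a reaction energy of 17.3 kcal/mol at M06-2X/def2-TZVP and of 22.0 kcal/mol at ωB97M-V/def2-TZVP; that is a shift of +4.7 kcal/mol. In this class, with 261 steps counted, shifts run from +4.4 kcal/mol to +5.0 kcal/mol in eight cases of ten, with a median of +4.7 kcal/mol; this step, one of those counted, lies inside that span. On a further step of the class, add 4.7 kcal/mol to its reaction energy at M06-2X/def2-TZVP to estimate the one at ωB97M-V/def2-TZVP, give or take 0.3 kcal/mol, that span's farthest reach from its median; it is the shift's spread that the margin measures: how near either level comes to the true value is another matter. Worked on this step, 17.3 kcal/mol plus 4.7 kcal/mol makes 22.0 kcal/mol: the value at ωB97M-V/def2-TZVP, to the tenth.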